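The bonds to be made and broken are read off the labels of the reaction as drawn: `CC[N+:5](=[CH2:4])[O-:3].FC(F)[C:7]#[CH:8]>>CC[N:5]1[CH2:4][CH:8]=[C:7](C(F)F)[O:3]1`. The step drawn here, read from left to right, is a 1,3-dipolar cycloaddition of a nitrone to an alkyne. The nitrone `[CH2:4]=[N+:5]([O-:3])CC` has its methylene carbon C4 double-bonded to N5, and O3 singly bonded to N5. N5 carries the formal positive charge and an ethyl group, while O3 carries the formal negative charge. The alkyne `[CH:8]#[C:7]C(F)F` is terminal: C8 bears one hydrogen, and C7 bears a difluoromethyl group. Two bonds form: C4-C8, to the alkyne end with the hydrogen, and O3-C7, to the end with the difluoromethyl group. The drawing shows no bond that breaks. C4-N5 drops to a single bond, and C8-C7 drops to a double bond. The product `CC[N:5]1[CH2:4][CH:8]=[C:7](C(F)F)[O:3]1` is a five-membered ring of N5, C4, C8, C7 and O3, in which N5 and O3 are directly joined and no atom has a formal charge. No structure was relaxed in a solvent model: each such model acts on the gas-phase geometries as they are; every barrier is taken from the separated molecules; one level serves throughout, B3LYP-D3(BJ)/def2-SVP, and the energies are electronic. For this step a barrier of 3.1 kcal/mol in the gas phase stands beside one of 6.5 kcal/mol in a conductor-like polarizable continuum model of acetonitrile; that makes a shift of +3.4 kcal/mol. Looking at all 473 counted steps of this class, the same change of medium shifts the barrier by +3.8 kcal/mol in the median, and by +2.3 kcal/mol to +5.1 kcal/mol in eight of ten; this step, itself counted, lies within that span. Where a further step of this class comes in, the class's rule gives that step's barrier in the conductor-like model of acetonitrile as the one in the gas phase plus 3.8 kcal/mol, the margin being 1.5 kcal/mol (so far does the span reach from its median); the margin is on the shift alone, not on how true the continuum model is. Carried out on this step, the rule gives 3.1 kcal/mol plus 3.8 kcal/mol, that is 6.9 kcal/mol; in the conductor-like model of acetonitrile the calculation finds 6.5 kcal/mol, a distance of 0.4 kcal/mol, inside the margin; the barrier in the gas phase, left as it is, lies 3.4 kcal/mol from the value computed in the conductor-like model of acetonitrile.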